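A: First look at the structures: `[H]/N=[CH:6]/[NH:3][C:2](=O)[NH2:9]>>[H][H].O=[C:2]=[NH:9].N=[C:6]=[NH:3]`. The forecaster thought of one fragmentation, with the whole chain falling apart in a single cyclic motion.

B: Read me the drawing before the motion. What is attached to what?

A: C6 carries H6 and a terminal imine nitrogen. N3 joins C6 to the carbonyl carbon C2, and C2 also holds N9, which carries H9. H9-H6 forms; C6-H6, N9-H9 and C2-N3 break. N3-C6 rises to a double bond, and N9-C2 rises to a double bond. The fragments are `[H][H]`, `[NH:9]=[C:2]=O` and `N=[C:6]=[NH:3]`. At the transition state the reacting atoms H6, C6, N3, C2, N9 and H9 form a ring of six atoms.

B: What would fix the height of the barrier through such a ring?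

A: The forecaster reasoned that the carbon-hydrogen and nitrogen-hydrogen bonds would have to be largely broken before the new hydrogen-hydrogen bond could pay anything back. It reasoned that a carbon-nitrogen sigma bond would go in the same motion. The forecaster judged that the step would be not grossly endothermic, but it thought that nothing in the ring would stabilise the transition state. The forecaster guessed its barrier from these costs.

B: And the look of the saddle point?

A: The forecaster argued that the two hydrogens would unite only once both had been largely released, so the transition state should lie late. It expected the new hydrogen-hydrogen distance to be close to its final value. It expected the nitrogen-hydrogen bond to be stretched well beyond its normal length.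

B: Then the calculation. How high is the climb?

A: Barriers are counted from the minimum at the reactant end of the path; unless something else is named they are given in electronic energy, in the gas phase, at M06-2X/def2-TZVP//B3LYP-D3(BJ)/def2-SVP. With the saddle point and the minima on both sides kept as optimised at B3LYP-D3(BJ)/def2-SVP, the barrier in electronic energy above the minimum at the reactant end of the path in the gas phase comes to 86.5 kcal/mol at B3LYP-D3(BJ)/def2-SVP, 92.7 kcal/mol at ωB97M-V/def2-TZVP and 92.6 kcal/mol at M06-2X/def2-TZVP. The blind forecast of 76.0 kcal/mol for the barrier in electronic energy above the minimum at the reactant end of the path at M06-2X/def2-TZVP//B3LYP-D3(BJ)/def2-SVP in the gas phase was 16.6 kcal/mol too low.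

B: What separates the two ends of the path?

A: The step carries a 46.8 kcal/mol reaction energy in electronic energy between the minima at the two ends of the path at M06-2X/def2-TZVP//B3LYP-D3(BJ)/def2-SVP in the gas phase. At this level, the step is more endothermic than the forecaster expected. The saddle point itself has a single imaginary frequency of 880i cm-1.

B: Take the new bond between the hydrogens.

A: The optimised structures have H9-H6 at 0.76 Å at the product end of the path and H9-H6 at 0.88 Å at the transition state. The forecast of 1.00 Å for H9-H6 was 0.12 Å too long.

B: Now the nitrogen end of the ring.

A: There the calculation has N9-H9 at 1.01 Å at the reactant end of the path and N9-H9 at 1.55 Å at the transition state. The forecast of 1.40 Å for N9-H9 was 0.15 Å too short.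

B: And the two remaining bonds?

A: The carbon end of the ring has C6-H6 at 1.10 Å at the reactant end of the path and C6-H6 at 1.93 Å at the transition state. The bond in the middle of the chain has C2-N3 at 1.40 Å at the reactant end of the path and C2-N3 at 1.61 Å at the transition state. Now the electrons: bond orders are Wiberg bond orders in the IAO basis and charges are IAO charges, at B3LYP-D3(BJ)/def2-SVP.

B: What do the two bonds around the ring that head for double bonds show?

A: The saddle point has N3-C6 with a bond order of 1.54 at the transition state and N9-C2 with a bond order of 1.52.

B: What do the two migrating hydrogens carry?

A: The one from carbon has 0.11 e on H6 at the reactant end of the path and -0.16 e on H6 at the transition state. The one from nitrogen has 0.26 e on H9 at the reactant end of the path and 0.12 e on H9 at the transition state.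

B: Which atoms carry the motion across the saddle point?

A: Of the stretching of the four forming and breaking bonds in the imaginary mode, C6-H6 makes up 51%. In the same mode, of the stretching of the four forming and breaking bonds in the imaginary mode, N9-H9 makes up 38%.

B: How far has each bond come?

A: C6-H6 has covered 84% of the way to its product bond order at the transition state, and N9-H9 has covered 72% of the way to its product bond order. H9-H6 has covered 66% of the way to its product bond order, and C2-N3 has covered 37% of the way to its product bond order. Along the path the bonds change in one stage. The four forming and breaking bonds have made 65% of their change in bond order on average at the transition state, with a synchronicity of 0.86 at the transition state. The blind forecast that the transition state would be late holds: the saddle point is late.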